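Faced with `CC[C:4]#[N+:3][CH2-:9].C/[CH:1]=[CH:8]\[N+](=O)[O-]>>CC[C:4]1=[N:3][CH2:9][C@H:8]([N+](=O)[O-])[C@@H:1]1C`, the forecaster reasoned that a very reactive dipole was meeting a strongly activated alkene. The step drawn here, read from left to right, is a 1,3-dipolar cycloaddition of a nitrile ylide to an alkene. Partner A is `[CH2-:9][N+:3]#[C:4]CC`, which bears N3, C4 and C9, and partner B is `C/[CH:1]=[CH:8]\[N+](=O)[O-]`, which bears C1 and C8.

What can be read off the drawing? Partner A offers a chain of three reacting atoms: C4, N3 and C9. C4 carries an ethyl group and has a triple bond to N3, which bears a formal positive charge, while C9 is a methylene end with a formal negative charge. Partner B holds one double bond, C1-C8. C1 carries a methyl group and C8 carries the nitro group. Two bonds form, C4-C1 and C9-C8, and C1-C8 drops to a single bond. The product holds a five-membered ring with a double bond between carbon and nitrogen. No atom is lost between the two sides of the drawing.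

How high should the climb be? The forecaster reasoned that a nitrile ylide would be a high-lying dipole. It expected the nitro group to leave the alkene strongly electron-poor, and it expected a small frontier-orbital gap between the two. The forecaster concluded that the barrier should be low.

Which contact should be the tighter one at the transition state? The forecaster assumed that C4 would carry the largest frontier coefficient of the dipole. It assumed the same of C1 in the alkene. It reasoned that the nitro group would stabilize the charge arriving at C8. The forecaster expected C4-C1 to be the shorter distance of the two, with C9-C8 clearly longer.

Where on the path should the saddle point lie? The forecaster reasoned that little charge transfer would be needed. It expected the ring closure to be exothermic. The transition state should then sit early.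

The calculation begins with the shape of the path. The path runs in one stage, and its saddle point has a single imaginary frequency of 197i cm-1. Of the stretching of the two forming bonds in the imaginary mode, C4-C1 makes up 53%.

Which pair of frontier orbitals lies closest? Partner A offers the HOMO of partner A at -5.3 eV at B3LYP-D3(BJ)/def2-SVP, and partner B offers the LUMO of partner B at -2.5 eV at B3LYP-D3(BJ)/def2-SVP. The gap from the HOMO of partner B to the LUMO of partner A at B3LYP-D3(BJ)/def2-SVP, 7.9 eV, is larger than the gap from the HOMO of partner A to the LUMO of partner B at B3LYP-D3(BJ)/def2-SVP, 2.8 eV.

How high is the saddle point? Unless something else is named, barriers are counted from the separated molecules and given in electronic energy, in the gas phase, at ωB97M-V/def2-TZVP//B3LYP-D3(BJ)/def2-SVP. The calculation gives a barrier of 4.0 kcal/mol at ωB97M-V/def2-TZVP//B3LYP-D3(BJ)/def2-SVP in the gas phase, in electronic energy, above the complex of the two partners. Next comes a barrier of -1.6 kcal/mol at ωB97M-V/def2-TZVP//B3LYP-D3(BJ)/def2-SVP in the gas phase, in electronic energy, above the separated molecules. The blind forecast of 6.0 kcal/mol for the barrier in electronic energy above the separated molecules at ωB97M-V/def2-TZVP//B3LYP-D3(BJ)/def2-SVP in the gas phase came out 7.6 kcal/mol too high. Counted from the separated molecules this barrier is negative: the two first bind to a complex 5.6 kcal/mol below them, and the saddle point still lies below where they started.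

What does the saddle point cost each partner? The electronic distortion energy of partner A at B3LYP-D3(BJ)/def2-SVP in the gas phase, 5.8 kcal/mol, is larger than that of partner B, 4.6 kcal/mol. The contact between them brings an electronic interaction energy of -15.2 kcal/mol between the two distorted partners at the transition state at B3LYP-D3(BJ)/def2-SVP in the gas phase.

And the end of the path? The whole step carries a reaction energy of -80.8 kcal/mol at ωB97M-V/def2-TZVP//B3LYP-D3(BJ)/def2-SVP in the gas phase, in electronic energy, between the separate, relaxed molecules of the two sides.

What do the two new contacts look like at the saddle point? The optimised structure has a C4-C1 distance of 2.32 Å at the transition state. The forecast of 2.25 Å for C4-C1 came out 0.07 Å too short, which counts as a hit. The second contact comes with a C9-C8 distance of 2.74 Å. The forecast of 2.60 Å for C9-C8 came out 0.14 Å too short, which counts as a hit. The path ends with a C4-C1 distance of 1.53 Å at the product end of the path and a C9-C8 distance of 1.54 Å.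

How much charge has moved between the partners? Bond orders are Wiberg bond orders in the IAO basis and charges are IAO charges, at B3LYP-D3(BJ)/def2-SVP. Partner A has given up 0.23 e of charge at the transition state, and partner B has taken up 0.23 e of charge at the transition state. Two atoms of partner A can be read one at a time. C4 has -0.06 e on C4 at the reactant end of the path and 0.06 e on C4 at the transition state. C9 has -0.28 e on C9 at the reactant end of the path and -0.23 e on C9 at the transition state.

How far have the bonds come at the saddle point? The forming bonds carry a bond order of 0.26 for C4-C1 and a bond order of 0.13 for C9-C8. The bonds already drawn in the partners carry a bond order of 1.58 for C1-C8 and a bond order of 1.53 for C9-N3. C4-C1 stands at 24% of its change in bond order, and C9-C8 stands at 12% of its change in bond order. On average the two forming bonds stand at 18% of their change in bond order, with a synchronicity of 0.66 at the transition state. The blind forecast that the transition state would be early holds: the saddle point is early.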